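Read off the drawing, `C/[N:1]=[C:5](\C)[O:2][C:6](=O)c1ccc(F)cc1>>C[N:1]([C:5](C)=[O:2])[C:6](=O)c1ccc(F)cc1` puts a methyl group on N1, a second methyl group on C5 and a para-fluorophenyl ring on the carbonyl carbon C6. As drawn, from left to right, this step is a Mumm rearrangement.

What is the molecule on the left? It is an isoimide, an open chain in which O2 links C5 to C6. N1 has no bond to C6 here, and the only atoms bonded to N1 are C5 and the carbon of its methyl group. O2 has two neighbours, C5 and C6.

What is the molecule on the right? It is an imide with the same atoms, so the two sides are isomers, one molecule on each side. N1 now carries three groups: its methyl group, an acetyl group built on C5 and a para-fluorobenzoyl group built on C6. O2 has a single neighbour, C5, and is the carbonyl oxygen of the acetyl group.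

Which bonds are new, and which are gone? N1-C6 forms. O2-C6 breaks. Of the two remaining bonds at the reacting atoms, C5-O2 rises to a double bond and C5-N1 drops to a single bond.

What changes at C6? The single bond from this carbonyl carbon leads to oxygen on the left and to nitrogen on the right.

Everything here is at B3LYP-D3(BJ)/def2-SVP in the gas phase, the geometries and harmonic frequencies too; for both reaction energies the reactant side's energy is taken off the product side's: a difference between the reactant and the product, each at its lowest located minimum; the class is one in which one molecule becomes another. For this step the calculation gives a reaction energy of -15.6 kcal/mol in electronic energy and of -14.7 kcal/mol with zero-point energy: its correction is +0.9 kcal/mol. With the count of molecules unchanged no vibration is won from free motion or lost to it; each vibration holds zero-point energy even at absolute zero, and the correction comes from how stiff the vibrations are on either side. Leaving the class aside and counting all 14,077 computed steps in which one molecule becomes another, none larger than 26 non-hydrogen atoms, the median correction is 0.0 kcal/mol, four in five from -0.9 kcal/mol to +1.8 kcal/mol; so a step of no known class is estimated by its electronic reaction energy unchanged, with 1.8 kcal/mol as the margin. In this one class 147 steps are counted: median correction +0.9 kcal/mol, four fifths of them between +0.4 kcal/mol and +1.1 kcal/mol; this step lies inside that range. With the class known, add 0.9 kcal/mol to a further step's electronic reaction energy to get the one with zero-point energy, with a margin of 0.5 kcal/mol, as far as that range reaches from the median; a margin here is on the correction alone, not on the reaction energy's own accuracy. Worked on this step, the rule by the count of molecules keeps -15.6 kcal/mol; computed: -14.7 kcal/mol; 0.9 kcal/mol apart, inside the count's margin of 1.8 kcal/mol. The class's rule on this step: -15.6 kcal/mol plus 0.9 kcal/mol gives -14.7 kcal/mol, which is the computed value to the tenth; the nearer estimate is the class's.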